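Question: how high is the barrier of this step, how do two kinds of calculation differ on it, and what is to be allowed for on a next step of its class? In `C=[C:9]1NC(C)(N)[CH:7]([NH2:6])[CH2:3]1>>C=[C:9](NC(C)(N)[CH:7]=[CH2:3])[NH2:6]`, C7 bears the amino group of N6 and one hydrogen, and C9 bears an exocyclic methylene group. In this step a carbon-nitrogen bond forms, a carbon-carbon bond breaks, a carbon-nitrogen bond breaks and a carbon-carbon single bond becomes a double bond; the steps of its class, steps that start from one molecule, taken from two public data sets and computed anew, all share this pattern of bonds between the same elements. Membership goes by the changing bonds and by which of them share an atom, not by what else the molecule bears; the largest member has 10 non-hydrogen atoms.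

The reactant is a five-membered ring of four carbons and one nitrogen. C3 is a ring methylene carbon with two hydrogens, and it stands between C7 and C9. The other neighbour of C7 is a quaternary carbon that carries a methyl group and a second amino group. The ring nitrogen, with one hydrogen, joins that quaternary carbon to C9. In the reactant, N6 is linked to C9 most directly through C7 and C3. N6-C7 breaks and C9-N6 forms. C9-C3 breaks, and the ring opens. C7-C3 rises to a double bond. At the saddle point, C3, C7, C9 and N6 form a ring of four atoms. The product is an open chain: C9 now bears N6 beside its methylene group, and C7 and C3 make a terminal vinyl group on the quaternary carbon.

Electronic energies in the gas phase, barriers from the minimum at the reactant end of the path; both levels on geometries from B3LYP-D3(BJ)/def2-SVP. The barrier of this step: 90.9 kcal/mol at B3LYP-D3(BJ)/def2-SVP; 91.2 kcal/mol at ωB97M-V/def2-TZVP; the move, +0.3 kcal/mol. The class's own record, 419 steps computed alike: a median move of +3.8 kcal/mol, eight of ten from +0.7 kcal/mol to +7.7 kcal/mol: this step lies under the lower end of that span. Here the allowance outweighs the class's median move, +3.8 kcal/mol; the barrier at ωB97M-V/def2-TZVP of a next step computed alike is estimated by its barrier at B3LYP-D3(BJ)/def2-SVP with the class's median added, give or take 3.9 kcal/mol: of the steps counted, eight of ten or more bear that out. If nothing is added, this step's barrier at B3LYP-D3(BJ)/def2-SVP is 0.3 kcal/mol off the one at ωB97M-V/def2-TZVP; adding the median gives 94.7 kcal/mol and leaves 3.5 kcal/mol: within the allowance; on this step the median added makes the miss larger, not smaller; that allowance is the span's longer side from the median: a step can lie beyond the end nearer the median and within the allowance. This step is one of the 419 steps counted.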